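Start at the reactant end of the path, before any bond has started to change. What stands at this end, and what at the other? The whole step, with its reacting atoms labelled, is `C[C@@H:5]1[CH:2]=[C:6](Cl)[O:9]1>>C/[CH:5]=[CH:2]/[C:6](Cl)=[O:9]`.

As drawn, from left to right, this step is a four-electron ring opening of a 2H-oxete.

What is the reactant? It is `C[C@@H:5]1[CH:2]=[C:6](Cl)[O:9]1`, a neutral molecule with a four-membered ring of three carbons and one oxygen. Going round the ring, C5 is joined to C2, C2 is joined to C6 by a double bond, C6 is joined to O9, and O9 closes the ring at C5.

What does each ring atom carry? C5 is the saturated ring carbon: it bears a methyl group and a hydrogen, and it is the one stereocentre of the molecule. C2 bears one hydrogen and stands next to the carbon with the methyl group. C6 bears the chlorine atom, and it is the alkene carbon that also holds the ring oxygen. O9 bears no substituent and links C5 and C6.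

What is the product? It is `C/[CH:5]=[CH:2]/[C:6](=[O:9])Cl`, an open-chain acid chloride with no ring. The chain runs from the methyl carbon through C5 and C2 to C6. C6 now carries the chlorine atom and a doubly bonded O9. C5 and C2 each bear one hydrogen, and the double bond between them is drawn trans, with the methyl group and C6 on opposite sides. C5 is no longer a stereocentre.

Which bonds change? O9-C5 breaks, and it is the one bond of the step that does. No new link forms between atoms that were apart: the chain from C5 through C2 and C6 to O9 stays connected. O9-C6 rises to a double bond. C2-C5 rises to a double bond. C6-C2 drops to a single bond. The reactant holds one carbon-carbon double bond; the product holds one carbon-carbon double bond and one carbon-oxygen double bond. The methyl group, the chlorine atom and the hydrogens stay on the atoms that bear them.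

How high is this step, and how far has O9-C5 come at its saddle point?

At B3LYP-D3(BJ)/def2-SVP in the gas phase: electronic energies, counted from the minimum at the reactant end of the path; a bond's progress is the share made of its change in Wiberg bond order between the path's two ends. The step has a barrier of 19.4 kcal/mol and a reaction energy of -38.9 kcal/mol. The saddle point in numbers: O9-C5 1.98 Å (bond order 0.48). 48%: so far the breaking bond has come at the saddle point; over 209 steps of the class, computed alike, the median is 48%, and the middle eight tenths run from 45% to 57%: this step lies inside that span. Up to a reaction energy of -27.6 kcal/mol, their median, these steps make up the more downhill half, with saddle points at a median of 48%; the other half at 50%: 2 points apart, the more downhill half the less far along, but step by step the tie is weak (a correlation of +0.23 between reaction energy and progress; under +0.50): in this class the two halves do not part clearly; this step is of the more downhill half. Its class beside two others computed alike, in the order of their median reaction energies; each gives that median and the median of how far the bonds have come at the saddle points: 165 steps of the kind a Curtius rearrangement: -47.7 kcal/mol, 35%; this step's own class, 209 steps: -27.6 kcal/mol, 48%; 158 steps of the kind a loss of carbon monoxide from a furan-2,3-dione to an alpha-oxoketene: +18.8 kcal/mol, 69%. Within 9 points of the median of this step's class: there lie eight of ten or more of its steps, and so much a next step of the class has to allow for. At the more reliable ωB97M-V/def2-TZVP the median reaction energy for the Curtius rearrangement would be about -56 kcal/mol in place of -47.7 kcal/mol.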